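Start with the groups on and next to the reacting atoms, which you can read straight off the drawing: `[N-:2]=[N+:3]=[O:9].CC(=O)OC[CH:5]=[C:8](C)C>>CC(=O)OC[C@@H:5]1[O:9][N:3]=[N:2][C:8]1(C)C`. The step drawn here, read from left to right, is a 1,3-dipolar cycloaddition of nitrous oxide to an alkene.

What sits at the alkene carbons? C8 carries two methyl groups and no hydrogen. C5 carries one hydrogen and a methylene group, and that methylene is bonded to the oxygen of an acetate ester. The ester group stands one carbon away from C5, and none of its own bonds changes. C5 and C8 are joined by the double bond of the alkene.

And the other partner? Nitrous oxide is a chain of three atoms, N2, N3 and O9, with N3 in the middle. N3 bears a formal positive charge, N2 bears a formal negative charge, and O9 is drawn with a double bond to N3. The two ends of that chain, N2 and O9, are the atoms that find partners on the alkene.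

Which end goes to which carbon? O9 goes to C5, the carbon with the hydrogen and the methylene, and N2 goes to C8, the carbon with the two methyl groups. So two bonds form: O9-C5 and N2-C8. O9-N3 drops to a single bond, and C5-C8 drops to a single bond.

What is new in the product? A ring runs through C5, O9, N3, N2 and C8, closed by those two new bonds, and the formal charges of nitrous oxide are gone. C5 now bears O9 beside its hydrogen and the methylene, and is drawn as a stereocentre; C8 now bears N2 beside its two methyl groups.

Electronic energies in the gas phase, barriers from the separated molecules; both levels on geometries from B3LYP-D3(BJ)/def2-SVP. +3.8 kcal/mol: by so much this step's barrier moves from B3LYP-D3(BJ)/def2-SVP, 24.6 kcal/mol, to B3LYP-D3(BJ)/def2-TZVP, 28.4 kcal/mol. That move has a median of +3.5 kcal/mol in its class (75 steps computed alike) and runs from +3.0 kcal/mol to +4.0 kcal/mol in eight of ten: this step lies inside that span. A next step of this class computed alike: its barrier at B3LYP-D3(BJ)/def2-SVP plus the class's median, give or take 0.5 kcal/mol, is what to expect at B3LYP-D3(BJ)/def2-TZVP: it held in eight of ten or more of these steps. On this step itself 24.6 kcal/mol with the median added gives 28.1 kcal/mol, 0.3 kcal/mol from the 28.4 kcal/mol at B3LYP-D3(BJ)/def2-TZVP: within that allowance.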